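`C/[N:4]=[N+:2](\C)[N-:8]C(=O)C(F)(F)F.N#CC[CH:7]=[CH2:3]>>C[N:4]1[N:2](C)[N:8](C(=O)C(F)(F)F)[CH2:3][C@H:7]1CC#N`

`COC(=O)[N-:8]/[N+:2](C)=[N:4]/C.N#CC[CH:7]=[CH2:3]>>COC(=O)[N:8]1[N:2](C)[N:4](C)[C@@H:7](CC#N)[CH2:3]1`

Taken from left to right as drawn, the one reaction is a 1,3-dipolar cycloaddition of an azimine to an alkene and so is the other.

One group separates the two reactions: the substituent on N8, which is trifluoroacetyl in the trifluoroacetyl member and methoxycarbonyl in the methoxycarbonyl member. In each, a carbonyl carbon is bonded directly to N8, and that carbon bears a trifluoromethyl group in the trifluoroacetyl member and a methoxy group in the methoxycarbonyl member. On the left-hand side of both reactions stand two separate molecules. One is the azimine, an open chain of three nitrogens: N4, which carries a methyl group, is double-bonded to N2, which carries another methyl group and a positive formal charge, and N2 is singly bonded to N8, which carries the negative formal charge and the varied group. The other is the alkene, with a double bond C7-C3; C7 carries the cyanomethyl group and C3 is a terminal methylene. On the right-hand side stands one molecule, with a saturated ring of five atoms joined in the sequence N4, N2, N8, C3, C7. Two bonds are present there that the left-hand side lacks: N4-C7 forms and N8-C3 forms. N4-N2 drops to a single bond, C7-C3 drops to a single bond, and the formal charges on N2 and N8 are gone. N8 is thus one of the atoms whose bonds change, and the varied group stands on it on both sides: on the terminal nitrogen of the chain at the left, and on a ring nitrogen, next to N2 and C3, at the right.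

At neither level is a structure relaxed again: reactants and products stand as optimised at B3LYP-D3(BJ)/def2-SVP; two reaction energies within 1.0 kcal/mol of each other are too close to call; otherwise the more negative one is named as the lower; either member's reaction energy is a difference between the separate, relaxed molecules of the two sides: right-hand side less left-hand side; the four reaction energies are electronic energies, computed for the gas phase.

For the reaction energy at M06-2X/def2-TZVP the calculation returns -45.3 kcal/mol for the trifluoroacetyl member and -44.0 kcal/mol for the methoxycarbonyl member; the difference comes to 1.3 kcal/mol, and the lower value belongs to the trifluoroacetyl member.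

Taken at ωB97M-V/def2-TZVP, the reaction energy is -47.1 kcal/mol in the trifluoroacetyl member's case and -44.4 kcal/mol in the methoxycarbonyl member's, so that the trifluoroacetyl member lies 2.7 kcal/mol lower.

The difference, the methoxycarbonyl member's reaction energy less the trifluoroacetyl member's, is itself a reaction energy: that of a formal exchange, the methoxycarbonyl member's reaction run forwards and the trifluoroacetyl member's run backwards.

The trifluoroacetyl member's reaction energy shifts by -1.8 kcal/mol between M06-2X/def2-TZVP and ωB97M-V/def2-TZVP; the methoxycarbonyl member's shifts by -0.4 kcal/mol: the difference goes from +1.3 kcal/mol to +2.7 kcal/mol, a change of 1.4 kcal/mol.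

In this class, where 289 pairs of 214 reactions are counted, this change of level shifts a reaction energy by 2.0 kcal/mol and the difference within a pair by 0.4 kcal/mol, median sizes; in eight pairs out of ten the difference changes by at most 0.7 kcal/mol; 215 pairs can be ranked at M06-2X/def2-TZVP, and at ωB97M-V/def2-TZVP the ranking is unchanged in 208, reversed in none and lost, as too close, in 7; this pair was itself counted.

If the pair is a new one of this class, the difference at M06-2X/def2-TZVP serves as the estimate at ωB97M-V/def2-TZVP, to within 0.7 kcal/mol eight times out of ten; in 208 of the 215 ranked pairs the lower member stays the same; the 0.4 kcal/mol of a difference compares with 2.0 kcal/mol for a reaction energy on its own: at least double; what is measured is the change of level, not the error of either level.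

Held against that rule, this pair's difference changes by 1.4 kcal/mol, outside the rule's 0.7 kcal/mol; the ranking is the same both times: the trifluoroacetyl member lies lower at M06-2X/def2-TZVP and at ωB97M-V/def2-TZVP.

How often such an estimate holds was counted on some computed cases of the class; for further cases it may hold less often.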